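Start with what sits at the reacting atoms in `C[B-:3](C)([CH2:5][CH:8]=[CH2:1])[N+:4](C)=[CH2:2]`: B3 carries two methyl groups and an allyl group, bonded through C5, with C8 in the middle and C1 as its terminal methylene. B3 is also bonded to N4, which carries a methyl group and the methylene C2 on a double bond. Boron has the formal minus charge here and nitrogen the formal plus. On the other side stands `C[B:3](C)[N:4](C)[CH2:2][CH2:1][CH:8]=[CH2:5]`. As drawn, from left to right, this step is a transfer of the allyl group from boron to the imine carbon within the adduct of an allylborane with an imine, over a ring of six, giving an aminoborane. The right-hand molecule is neutral: B3 has three neighbours, its two methyl groups and N4, and N4 has three neighbours, B3, its methyl group and C2. C1-C2 is the new bond, linking those two methylene carbons. C5-B3 is gone. C8-C5 rises to a double bond. C1-C8 drops to a single bond, and N4-C2 drops to a single bond. The chain on N4 runs C2, C1, C8, C5, four carbons long, with C5 as its methylene end. By reaction energy is meant the difference between the reactant and the product, each at its lowest located minimum; the energies are electronic, in the gas phase; the geometries come from B3LYP-D3(BJ)/def2-SVP and stay the same at both levels. From B3LYP-D3(BJ)/def2-SVP to B3LYP-D3(BJ)/def2-TZVP this step's reaction energy goes from -26.8 kcal/mol to -25.6 kcal/mol; that is a shift of +1.2 kcal/mol. Over 42 counted steps of this class, the same change of level shifts the reaction energy by +0.8 kcal/mol in the median, by +0.1 kcal/mol to +1.2 kcal/mol in eight of ten; this step is among those counted and lies at the upper end of that span. Given a further step of the class, add 0.8 kcal/mol to its reaction energy at B3LYP-D3(BJ)/def2-SVP to estimate the one at B3LYP-D3(BJ)/def2-TZVP; 0.7 kcal/mol is the margin (how far that span reaches from its median); that margin is on the change of level alone. Worked on this step, -26.8 kcal/mol plus 0.8 kcal/mol makes -26.0 kcal/mol, where B3LYP-D3(BJ)/def2-TZVP gives -25.6 kcal/mol; the difference, 0.4 kcal/mol, is inside the margin.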